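As drawn in `COC(=O)OC(C)(C)[C:4]#[CH:7].C[S:6][OH:9]>>COC(=O)OC(C)(C)/[CH:4]=[CH:7]/[S@:6](C)=[O:9]`, a tertiary carbon bearing two methyl groups and a methyl carbonate sits next to the alkyne carbon C4, and a methyl group sits on the sulfur S6.

As drawn, from left to right, this step is a syn addition of a sulfenic acid to an alkyne over five centres, giving the vinyl sulfoxide.

The alkyne `[CH:7]#[C:4]C(C)(C)OC(=O)OC` is a terminal one: C7 is its open end and carries a hydrogen, and C4 is the inner alkyne carbon. Its partner `C[S:6][OH:9]` is methanesulfenic acid, whose hydroxyl group consists of O9 and H9. The product side holds one molecule, `COC(=O)OC(C)(C)/C=C/[S@](C)=O`, a vinyl sulfoxide that contains the atoms of both reactants.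

Two bonds are new on the product side, C4-H9 and C7-S6, and one is gone, O9-H9. The hydrogen of the acid thus ends on the inner carbon, and the sulfur ends on the open end of the alkyne. C4-C7 is a triple bond in the alkyne and a double bond in the product. The sulfur-oxygen link is drawn single in the acid and double in the sulfoxide, where S6 is a stereocentre of the configuration given in the drawing. Across the double bond of the product, H9 and S6 stand on the same side, and S6 and the tertiary carbon on opposite sides.

Geometries, harmonic frequencies and energies are all computed at B3LYP-D3(BJ)/def2-SVP in the gas phase; each reaction energy is the difference between the separate, relaxed molecules of the two sides: what the product side has, less what the reactant side has; throughout this class two molecules become one; 298.15 K, every species an ideal gas at 1 atm. This step has an electronic reaction energy of -29.5 kcal/mol; in free energy it stands at -14.2 kcal/mol: a correction of +15.3 kcal/mol. Two molecules end as one, so free motion has turned into vibration: the entropy term alone comes to +13.2 kcal/mol; the rest of the correction, +2.1 kcal/mol, is zero-point energy and thermal enthalpy. Across all classes, over 22,021 computed steps in which two molecules become one (none larger than 28 non-hydrogen atoms), the median correction is +18.1 kcal/mol, four in five from +16.1 kcal/mol to +19.7 kcal/mol; a step of an unknown class can go by this: add 18.1 kcal/mol to its electronic reaction energy, give or take 2.0 kcal/mol. That count is mostly of cycloadditions, though, and a whole class of any kind can lie outside its margin, often at about 15 kcal/mol. Among 289 counted steps of this class the median correction is +15.2 kcal/mol; +14.0 kcal/mol to +16.5 kcal/mol holds four in five; the step told here stands inside that range. The class's rule gives a further step's reaction energy in free energy as its electronic reaction energy plus 15.2 kcal/mol, give or take 1.3 kcal/mol, as far as that range reaches from the median; such a margin covers the correction alone and says nothing of how accurate either reaction energy is. Here the rule by the count of molecules yields -11.4 kcal/mol and the calculation -14.2 kcal/mol: a gap of 2.8 kcal/mol, outside that rule's margin of 2.0 kcal/mol. The class's rule yields -29.5 kcal/mol plus 15.2 kcal/mol, that is -14.3 kcal/mol, and leaves 0.1 kcal/mol to the computed -14.2 kcal/mol: inside the class's margin of 1.3 kcal/mol; on this step the class's rule is the closer of the two.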